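What can be said of `CO[C:7](=O)[C@:6]1(C)[CH:4]=[CH:5][C:9](C)=[CH:8]1` from the drawing alone? The ring holds five carbons. C6 carries a methyl group and the ester group, the latter joined through its carbonyl carbon C7. The ring neighbours of C6 are C4 and C8. C4 bears a hydrogen and is bonded to C5, which bears a hydrogen too. C8 also bears a hydrogen, but it is bonded to C9, and C9 carries the second methyl group.

Which bonds must change? The ester group can leave C6 for either neighbour. One path is the shift towards the group: `CO[C:7](=O)[C@:6]1(C)[CH:4]=[CH:5][C:9](C)=[CH:8]1>>CO[C:7](=O)[C@@H:8]1[C:6](C)=[CH:4][CH:5]=[C:9]1C`. There C7-C6 breaks and C7-C8 forms. C6-C4 rises to a double bond, C9-C5 rises to a double bond, C8-C9 drops to a single bond and C5-C4 drops to a single bond. The other path is the shift to the remote carbon: `CO[C:7](=O)[C@:6]1(C)[CH:4]=[CH:5][C:9](C)=[CH:8]1>>CO[C:7](=O)[C@H:4]1[C:6](C)=[CH:8][C:9](C)=[CH:5]1`. There C7-C6 breaks and C7-C4 forms. C6-C8 rises to a double bond, C5-C9 rises to a double bond, C4-C5 drops to a single bond and C9-C8 drops to a single bond.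

What might separate the two? The forecaster reasoned that migration to C8 would bring the ester group close to the methyl group on C9. It thought that the product of that path would hold the ester on a carbon flanked by two methyl-bearing carbons. The forecaster pictured a ring fragment left slightly electron-poor as the ester group moved. It reasoned that in the shift to C4 the positive character would gather at C9 and that the methyl group there would help. It reasoned that in the shift to C8 the carbon C9 would sit at a node and that its methyl group would offer no help. The forecaster expected that the shift to the remote carbon would have the lower barrier.

One convention comes before any number: unless something else is named, an energy here is an electronic energy at ωB97M-V/def2-TZVP on geometries from B3LYP-D3(BJ)/def2-SVP in the gas phase and a barrier is counted from the reactant at its lowest located minimum. The blind forecast that the shift to the remote carbon path would have the lower barrier does not hold: the barrier in electronic energy above the reactant at its lowest located minimum at ωB97M-V/def2-TZVP//B3LYP-D3(BJ)/def2-SVP in the gas phase on the shift towards the group path, 31.1 kcal/mol, and that on the shift to the remote carbon path, 30.8 kcal/mol, are about the same.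

What size has the gap between them? In the calculation, the barrier in electronic energy above the reactant at its lowest located minimum at ωB97M-V/def2-TZVP//B3LYP-D3(BJ)/def2-SVP in the gas phase of the shift to the remote carbon path and that of the shift towards the group path lie 0.3 kcal/mol apart, which counts as about the same. Can a name be put on either path from that? The shift to the remote carbon path and the shift towards the group path lie too close to name a winner. And the barriers from the geometry calculation itself? The barrier in electronic energy above the reactant at its lowest located minimum at B3LYP-D3(BJ)/def2-SVP in the gas phase on the shift towards the group path, 28.3 kcal/mol, and that on the shift to the remote carbon path, 28.4 kcal/mol, are about the same.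

A sceptic next wants to know what the two saddle points look like. What do the words on bonds mean here? The charges are IAO charges and the bond orders are of Wiberg's kind, in the IAO basis, at B3LYP-D3(BJ)/def2-SVP. How far has the new bond to C8 come? C7-C8 has made 49% of its change in bond order at the transition state of the shift towards the group path, and at the transition state of the shift towards the group path, C7-C8 and C7-C6 are about equally far along. And the new bond to C4? C7-C4 has made 48% of its change in bond order at the transition state of the shift to the remote carbon path, and C7-C6 and C7-C4 are about equally far along at the transition state of the shift to the remote carbon path. Where do the saddle points stand along the way? The transition state is central in both paths.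

What of the atom that receives the ester group? The calculation finds a charge of -0.16 e on C8 at the transition state of the shift towards the group path beside a charge of -0.15 e on C4 at the transition state of the shift to the remote carbon path. What of the atoms that the two paths share? The two paths are about the same in the share of its change in bond order that C7-C6 has made, the charge on C7 and the charge on C6, all at the transition state.

One question remains: what separates the two products from the reactant? The reaction energy in electronic energy between the reactant and the product, each at its lowest located minimum at ωB97M-V/def2-TZVP//B3LYP-D3(BJ)/def2-SVP in the gas phase on the shift towards the group path, -2.7 kcal/mol, and that on the shift to the remote carbon path, -3.2 kcal/mol, are about the same.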